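Given `C[Si](C)(C)C/[N:3]=[CH:9]/[O:1][C:8](C)=O>>C[Si](C)(C)C[N:3]([C:8](C)=O)[CH:9]=[O:1]`, the forecaster thought of an acyl transfer inside one molecule, with the acetyl group walking from oxygen to nitrogen. The step drawn here, read from left to right, is a Mumm rearrangement.

What can be read off the drawing before any calculation? C8 is the carbonyl carbon of the acetyl group. On the left C8 is bonded to O1, C9 carries O1 and a double bond to N3, and the silylmethyl group stands on N3. On the right C8 is bonded to N3, and C9 carries a double bond to O1. N3-C8 forms and O1-C8 breaks, while C9-O1 rises to a double bond and C9-N3 drops to a single bond.

How are these changes coupled? The forecaster reasoned that N3 would attack C8 as the bond from C8 to O1 broke. It judged that one cyclic arrangement of N3, C9, O1 and C8 would couple the two events in a single concerted move. The forecaster inferred that the nitrogen lone pair could reach C8 with no prior isomerization.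

How high should such a passage be? The forecaster expected the poor angle of attack at C8 to raise the barrier over that of an acyl transfer with no such ring to close. It reasoned that a leaving oxygen held close by would add to that cost. It also reasoned that an electrophilic carbonyl carbon and a good nucleophile should help, and that an oxygen ending up as the formyl carbonyl oxygen should ease the departure. It thought the silylmethyl group would add a slight gain in nucleophilicity and nothing beyond that.

And the look of the transition state? The forecaster argued that bond making and bond breaking would have to go together around the ring. It concluded that both partial bonds should be extended to a like degree, giving a central transition state with C8 close to tetrahedral.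

Now the distances. How far has the bond that breaks opened? The computed path has O1-C8 measuring 1.37 Å at the reactant end of the path and O1-C8 measuring 1.76 Å at the transition state. The forecast of 1.82 Å for O1-C8 came out 0.06 Å too long, which counts as a hit.

Where does the incoming nitrogen stand? The optimised structures have N3-C8 measuring 1.41 Å at the product end of the path and N3-C8 measuring 1.90 Å at the transition state. The forecast of 1.92 Å for N3-C8 came out 0.02 Å too long, which counts as a hit.

A distance alone does not say how much bonding it carries. For that question, the bond orders are of Wiberg's kind, in the IAO basis and the charges are IAO charges, at B3LYP-D3(BJ)/def2-SVP. The saddle point has a bond order of 0.43 for N3-C8 at the transition state and a bond order of 0.49 for O1-C8. What of the two bonds at C9? The same structure has a bond order of 1.30 for C9-O1 and a bond order of 1.60 for C9-N3.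

How far has each drawn change come by then? N3-C8 has made 39% of its change in bond order, and O1-C8 has made 53% of its change in bond order. The two forming and breaking bonds have made 46% of their change in bond order on average. The blind forecast that the transition state would be central holds: the saddle point is central.

Where does the charge sit along the way? At the oxygen the calculation pairs O1 with a charge of -0.34 e at the reactant end of the path with O1 with a charge of -0.43 e at the transition state. At the nitrogen the pair is N3 with a charge of -0.26 e at the reactant end of the path and N3 with a charge of -0.27 e at the transition state. The carbonyl carbon has C8 with a charge of 0.53 e at the reactant end of the path and C8 with a charge of 0.50 e at the transition state.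

Two energies remain to be asked for, and energies are given in electronic energy at ωB97M-V/def2-TZVP//B3LYP-D3(BJ)/def2-SVP in the gas phase and a barrier is counted from the minimum at the reactant end of the path, unless something else is named. What separates the two ends? The computed step has a -16.5 kcal/mol reaction energy at ωB97M-V/def2-TZVP//B3LYP-D3(BJ)/def2-SVP in the gas phase, in electronic energy, between the minima at the two ends of the path.

How high is the climb in between? The calculation gives a 22.5 kcal/mol barrier at ωB97M-V/def2-TZVP//B3LYP-D3(BJ)/def2-SVP in the gas phase, in electronic energy, above the minimum at the reactant end of the path. The blind forecast of 27.0 kcal/mol for the barrier in electronic energy above the minimum at the reactant end of the path at ωB97M-V/def2-TZVP//B3LYP-D3(BJ)/def2-SVP in the gas phase came out 4.5 kcal/mol too high.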